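`CC(C)C[C:9]1=[CH:1][CH2:3][S:2][CH:4]=[CH:5]1`

Notes to self on this ring opening. The ring has six atoms: S2, C3, C1, C9, C5 and C4. An isobutyl group sits on C9, and that is the only substituent. C9 is double-bonded to C1 and single-bonded to C5, and C4 is double-bonded to C5. C3 is the saturated ring carbon, a methylene between C1 and S2. Sulfur carries no substituent and links C3 to C4.

The whole step as drawn: `CC(C)C[C:9]1=[CH:1][CH2:3][S:2][CH:4]=[CH:5]1>>CC(C)C/[C:9]([CH:1]=[CH2:3])=[CH:5]/[CH:4]=[S:2]`. The step drawn here, read from left to right, is a six-electron ring opening of a 2H-thiopyran, in which the bond from sulfur to the saturated ring carbon breaks, to an open-chain thiocarbonyl compound with a cis middle double bond. Reading the right side of the drawing, the chain runs C3, C1, C9, C5, C4, S2, with the isobutyl group on C9 and sulfur at the terminus. S2-C3 breaks. S2-C4, C3-C1 and C9-C5 each rise to a double bond; C1-C9 and C5-C4 each drop to a single bond.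

The forecaster thought the sigma bond from S2 to C3 would be weak and easy to stretch. The forecaster reasoned that the new carbon-sulfur double bond would be a poor pi bond. It concluded that the open form should lie noticeably higher in energy than the ring. Such a climb should push the transition state toward the product side, which would make it late. The forecaster judged the barrier from that same climb to a less stable open form. The forecaster pictured the electron shifts as synchronous with the stretching of S2-C3, so the path should have a single stage.

Conventions for these notes: the level is B3LYP-D3(BJ)/def2-SVP in the gas phase, the energies are given in electronic energy and a barrier is counted from the minimum at the reactant end of the path, unless something else is named. Also, charges are IAO charges and bond orders are Wiberg bond orders in the IAO basis.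

Now along the path, watching S2-C3: once 4% of the stretch of the path in which the bonds change lies behind, the electronic energy at B3LYP-D3(BJ)/def2-SVP in the gas phase has come to 6.1 kcal/mol above the minimum at the reactant end of the path; S2-C3 measures 1.99 Å (bond order 0.93). Where does S2-C3 reach its midpoint? S2-C3 reaches half of its change at 47% of the stretch of the path in which the bonds change. Where does the transition state lie? The transition state is reached at 64% of that stretch.

The climb comes out as a barrier of 30.2 kcal/mol at ωB97M-V/def2-TZVP//B3LYP-D3(BJ)/def2-SVP in the gas phase, in electronic energy, above the minimum at the reactant end of the path. Beside it stands a barrier of 22.6 kcal/mol at B3LYP-D3(BJ)/def2-SVP in the gas phase, in electronic energy, above the minimum at the reactant end of the path. The blind forecast of 30.0 kcal/mol for the barrier in electronic energy above the minimum at the reactant end of the path at B3LYP-D3(BJ)/def2-SVP in the gas phase turned out 7.4 kcal/mol too high.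

And the position of that saddle along S2-C3? The blind forecast that the transition state would be late holds: early or late is judged here by the bond order: the breaking bond has come 73% of its way at the transition state (early under 40%, late over 60%), which makes it late; the place on the way, in per cent of the stretch, is a second measure. Now the shape of the path: the blind forecast that the path would run in one stage holds: along the path the bonds change in one stage.

Back on S2-C3, once 76% of the stretch of the path in which the bonds change lies behind, the electronic energy at B3LYP-D3(BJ)/def2-SVP in the gas phase has come to 22.4 kcal/mol above the minimum at the reactant end of the path; S2-C3 measures 2.69 Å (bond order 0.23). From the point at 76% of that stretch the energy has 2.9 kcal/mol yet to fall to the minimum at the product end of the path. The calculation gives a 19.5 kcal/mol reaction energy at B3LYP-D3(BJ)/def2-SVP in the gas phase, in electronic energy, between the minima at the two ends of the path.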